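`C=[C:7]1[O:8][C:1](=O)[C@:6]1(C)c1ccncc1`

C6 is a quaternary ring carbon that bears a methyl group and a pyridyl ring. Its two ring neighbours are C1, the carbonyl carbon, and C7, which carries an exocyclic methylene group. O8 links C1 and C7 and so closes a four-membered ring. The step as drawn is `C=[C:7]1[O:8][C:1](=O)[C@:6]1(C)c1ccncc1>>C=[C:7]=[O:8].C[C:6](c1ccncc1)=[C:1]=O`. The step drawn here, read from left to right, is a [2+2] cycloreversion of a 4-alkylidene beta-lactone to two ketenes. C6-C7 and C1-O8 break. C6-C1 rises to a double bond, and O8-C7 rises to a double bond. C7 and O8 leave in the ketene with the methylene end, while C1 and C6 leave in the ketene that keeps the methyl group and the pyridyl ring.

From these structures the forecaster expected a single transition state, no intermediate and a path in one stage. C6-C7 would be expected to break ahead of C1-O8. The forecaster reasoned that electron deficiency or radical character developing at C6 would spread into the pyridyl ring, and that growth of the C6-C1 double bond would gain from conjugation with that ring. The forecaster argued that the ester-type bond C1-O8 would resist stretching until the carbon framework had opened. Opening the ring into two separate ketenes should cost energy, and the forecaster concluded that the transition state would be central. The forecaster also reasoned that the methyl group and the pyridyl ring on C6 would lower the barrier by stabilizing the fragmenting carbon.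

The level is B3LYP-D3(BJ)/def2-SVP in the gas phase and the energies are given in electronic energy, unless something else is named; a barrier is counted from the minimum at the reactant end of the path. The bond orders are of Wiberg's kind, in the IAO basis. The blind forecast that the path would run in one stage holds: the path runs in one stage. The two bonds to look at are C6-C7 and C1-O8. 3% into the stretch of the path in which the bonds change, the electronic energy at B3LYP-D3(BJ)/def2-SVP in the gas phase stands at 15.3 kcal/mol above the minimum at the reactant end of the path; C6-C7 is 1.52 Å long (bond order 0.93), C1-O8 is 1.46 Å long (0.89).

Do C6-C7 and C1-O8 change together or one after the other? The blind forecast that C6-C7 would change before C1-O8 along the path does not hold: along the path C1-O8 changes before C6-C7. C1-O8 is half changed at 33% of the stretch of the path in which the bonds change, and C6-C7 is half changed at 65% of that stretch.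

Where does the transition state lie? The transition state lies at 59% of that stretch. The blind forecast that the transition state would be central does not hold: the two breaking bonds have made 62% of their change in bond order at the transition state, on average: by that measure (under 40% early, over 60% late) it is late; where it lies on the way, in per cent of the stretch, is another measure.

How high does the path climb? The climb comes out as a 48.9 kcal/mol barrier in electronic energy above the minimum at the reactant end of the path at ωB97M-V/def2-TZVP//B3LYP-D3(BJ)/def2-SVP in the gas phase. Beside it stands a 46.8 kcal/mol barrier in electronic energy above the minimum at the reactant end of the path at B3LYP-D3(BJ)/def2-SVP in the gas phase. The blind forecast of 38.0 kcal/mol for the barrier in electronic energy above the minimum at the reactant end of the path at B3LYP-D3(BJ)/def2-SVP in the gas phase lies 8.8 kcal/mol under the calculated value.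

Then the bonds to look at are again C6-C7 and C1-O8. 74% into the stretch of the path in which the bonds change, the electronic energy at B3LYP-D3(BJ)/def2-SVP in the gas phase stands at 42.4 kcal/mol above the minimum at the reactant end of the path; C6-C7 is 1.98 Å long (bond order 0.33), C1-O8 is 2.47 Å long (0.06). At 74% of that stretch the path is not yet at its end: the energy there lies 23.9 kcal/mol above the minimum at the product end of the path. The calculation gives a reaction energy in electronic energy between the minima at the two ends of the path at B3LYP-D3(BJ)/def2-SVP in the gas phase that comes to 18.5 kcal/mol.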